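In `O=c1o[c:9](C(F)(F)F)[cH:3][cH:6][cH:5]1.CO[C:7]#[CH:4]>>CO[C:7]1=[CH:4][C@@H:5]2C(=O)O[C@@:9]1(C(F)(F)F)[CH:3]=[CH:6]2` the bonds to be made are C5-C4 and C9-C7, and none has to be broken. As drawn, from left to right, this step is a Diels-Alder reaction of a 2-pyrone with an alkyne. The pyrone `O=c1[cH:5][cH:6][cH:3][c:9](C(F)(F)F)o1` is a six-membered ring of five carbons and one oxygen. Its ring oxygen is bonded to a carbonyl carbon on one side and to C9 on the other, and the ring runs on from C9 through C3 and C6 to C5, which is bonded to the carbonyl carbon. C9 bears the trifluoromethyl group, while C3, C6 and C5 each bear one hydrogen. The alkyne `[CH:4]#[C:7]OC`, methoxyacetylene, carries the methoxy group on C7 and a hydrogen on C4. The new bond C9-C7 joins the carbon with the trifluoromethyl group to the carbon with the methoxy group, and the new bond C5-C4 joins the carbon beside the carbonyl group to the alkyne carbon with the hydrogen. As drawn, C3-C9 and C5-C6 drop to single bonds, C6-C3 rises to a double bond, and the C4-C7 triple bond becomes a double bond. The product `CO[C:7]1=[CH:4][C@H:5]2[CH:6]=[CH:3][C@:9]1(C(F)(F)F)OC2=O` is bicyclic, with C5 and C9 as bridgeheads linked by three bridges: C4 and C7 with the methoxy group, C3 and C6, and the carbonyl carbon with the ring oxygen. Both bridgeheads are stereocentres, each drawn with a defined configuration. Each barrier stands above the separated molecules; the geometries are those optimised in the gas phase, and a solvent model enters by single-point energies on them; the level is B3LYP-D3(BJ)/def2-SVP throughout, and the kind of energy is electronic. For this step the calculation gives a barrier of 18.0 kcal/mol in the gas phase and of 19.4 kcal/mol in a conductor-like polarizable continuum model of acetonitrile, a shift of +1.4 kcal/mol with the change of medium. With 389 steps of this class counted, the same change of medium shifts the barrier by +1.3 kcal/mol in the median, and by +0.4 kcal/mol to +2.2 kcal/mol in eight of ten; this step belongs to those counted and lies within that span. Where a further step of this class comes in, its barrier in the gas phase plus 1.3 kcal/mol stands for the one in the conductor-like model of acetonitrile; the margin that goes with the estimate is 0.9 kcal/mol (so far does the span reach from its median); the margin tells how well the one medium's barrier can stand in for the other's, nothing on the continuum model's accuracy; the margin of this class is larger than half of its median shift (0.9 kcal/mol against 1.3 kcal/mol): in eight of ten counted steps the barrier shifts the same way, by +0.4 kcal/mol at one end and +2.2 kcal/mol at the other. Taking this step as the case, 18.0 kcal/mol plus 1.3 kcal/mol is 19.3 kcal/mol; computed in the conductor-like model of acetonitrile, the barrier is 19.4 kcal/mol; the gap, 0.1 kcal/mol, lies inside the margin; with nothing added the gap would be 1.4 kcal/mol.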